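Which groups stand at the atoms that will react? The diene `C[Si](C)(C)[C:8]([CH:7]=[CH2:4])=[CH2:9]` is a chain of four carbons, C4, C7, C8 and C9, with a trimethylsilyl group on the inner carbon C8. C9 is the methylene end bonded directly to that silyl-bearing carbon, and C4 is the methylene end bonded to C7, which carries a hydrogen. Neither methylene end bears a substituent. The alkyne `C[C:3]#[C:6]C#N` has two carbons in its triple bond: C3 bears a methyl group and C6 bears a cyano group.

Which ends can meet? Each end of the alkyne can bond to either end of the diene, and that gives two paths. On the meta path, `C[Si](C)(C)[C:8]([CH:7]=[CH2:4])=[CH2:9].C[C:3]#[C:6]C#N>>C[Si](C)(C)[C:8]1=[CH:7][CH2:4][C:3](C)=[C:6](C#N)[CH2:9]1`, C4-C3 forms and C9-C6 forms. On the para path, `C[Si](C)(C)[C:8]([CH:7]=[CH2:4])=[CH2:9].C[C:3]#[C:6]C#N>>C[Si](C)(C)[C:8]1=[CH:7][CH2:4][C:6](C#N)=[C:3](C)[CH2:9]1`, C4-C6 forms and C9-C3 forms. In both products a six-membered ring has closed. On both paths C7-C8 rises to a double bond, while C4-C7 and C8-C9 each drop to a single bond and C3-C6 drops from a triple to a double bond. The products part in where the cyano group ends up. In the meta product C6 is joined to C9 and C9 to C8, so one ring carbon separates the cyano-bearing carbon from the silyl-bearing one. In the para product two ring carbons separate them in either direction round the ring.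

Which pairing would one pick from the structures alone? The forecaster reasoned that the cyano group would pull electron density along the triple bond and leave C3 the more electrophilic end. It reasoned that the silyl group on C8 would act as a mild donor and raise the coefficient at C9 over that at C4. The forecaster judged that C9 with C3 and C4 with C6 would be the matched pairing. It thought that the methyl group on C3 coming close to the silyl group would eat into that preference. The forecaster expected that orbital matching would still dominate and that the para path would have the lower barrier.

Here the level is ωB97M-V/def2-TZVP//B3LYP-D3(BJ)/def2-SVP in the gas phase, energies are told in electronic energy and a barrier is measured from the separated molecules, save where something else is named. The blind forecast that the para path would have the lower barrier does not hold: the barrier in electronic energy above the separated molecules at ωB97M-V/def2-TZVP//B3LYP-D3(BJ)/def2-SVP in the gas phase on the meta path, 20.6 kcal/mol, and that on the para path, 21.1 kcal/mol, are about the same.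

What do the two transition states look like? On each path the reacting atoms form a ring of six atoms. The bond orders are of Wiberg's kind, in the IAO basis, at B3LYP-D3(BJ)/def2-SVP.

How do the two new bonds compare on the meta path? Here C3, with its methyl group, bonds to C4, and C6, with its cyano group, bonds to C9. C4-C3 at the meta transition state, 2.22 Å, is shorter than C9-C6, 2.38 Å. In bond order, C4-C3 has made 32% of its change in bond order at the meta transition state, and C9-C6 has made 24% of its change in bond order.

The para path brings the same question, with C3 now bonding to C9 and C6 to C4. C9-C3 at the para transition state, 2.17 Å, is shorter than C4-C6, 2.46 Å. In bond order, C9-C3 has made 34% of its change in bond order at the para transition state, and C4-C6 has made 22% of its change in bond order.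

With both saddle points in view, what separates the two barriers? The barrier in electronic energy above the separated molecules at ωB97M-V/def2-TZVP//B3LYP-D3(BJ)/def2-SVP in the gas phase of the para path and that of the meta path lie 0.5 kcal/mol apart, which counts as about the same. The meta path and the para path lie too close to name a winner.

Where along each path do these saddle points stand? The transition state is early in both paths.

What energy separates the two sides of the reaction? The products hold the same ring and the same three groups, placed on different ring carbons. The reaction energy in electronic energy between the separate, relaxed molecules of the two sides at ωB97M-V/def2-TZVP//B3LYP-D3(BJ)/def2-SVP in the gas phase on the meta path, -66.4 kcal/mol, and that on the para path, -66.3 kcal/mol, are about the same.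

One more pair of barriers remains, from the functional and basis set of the geometries. The barrier in electronic energy above the separated molecules at B3LYP-D3(BJ)/def2-SVP in the gas phase on the meta path, 15.2 kcal/mol, and that on the para path, 15.4 kcal/mol, are about the same.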